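`CC[C@@:9]1(C(F)F)[CH2:3][C:7](=O)[O:5]1>>CC[C:9](C(F)F)=[O:5].O=[C:7]=[CH2:3]`

`CC[C@@:9]1(c2cc(F)cc(F)c2)[CH2:3][C:7](=O)[O:5]1>>CC[C:9](c1cc(F)cc(F)c1)=[O:5].O=[C:7]=[CH2:3]`

The two reactions shown share their class: either one, taken from left to right as drawn, is a [2+2] cycloreversion of a beta-lactone to a ketene and a carbonyl compound.

One group separates the two drawings: the group on C9 is difluoromethyl in the difluoromethyl member and 3,5-difluorophenyl in the 3,5-difluorophenyl member. Left-hand side of each reaction: one molecule, built on a four-membered lactone ring. In ring order the atoms are C9, C3, C7 and O5, with O5 bonded back to C9. C7 carries the carbonyl oxygen outside the ring, C3 is a methylene carbon, and C9 carries an ethyl group plus the varied group. Right-hand side of each reaction: two molecules. One is ketene, made up of C3, C7 and the carbonyl oxygen of C7; it holds none of the varied group and is identical for both members. The other is a ketone with C9 as its carbonyl carbon and O5 as its oxygen, and it keeps the ethyl group and the varied group on C9.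

Two bonds are gone on the right, C3-C9 and O5-C7, and the ring is gone with them. C9-O5 rises to a double bond. C3-C7 rises to a double bond. C9 is drawn as a stereocentre on the left and as a plain carbonyl carbon on the right.

The varied group stands directly on C9 on both sides, and C9 is an atom whose bonds change. In the difluoromethyl member both fluorines are on the carbon bonded to C9. In the 3,5-difluorophenyl member they are on the two ring carbons meta to the one bonded to C9.

The reaction energies compared are electronic ones, from the single level B3LYP-D3(BJ)/def2-SVP; both reaction energies are defined alike: the difference between the separate, relaxed molecules of the two sides, with the left-hand side subtracted; reaction energies are ranked with their signs, the more negative being the lower, and not ranked at 1.0 kcal/mol or less apart; structures are not part of the comparison: reactants and products are the gas-phase ones in both media. The difluoromethyl member's reaction energy in the gas phase amounts to 32.1 kcal/mol, the 3,5-difluorophenyl member's to 26.3 kcal/mol; the 3,5-difluorophenyl member's reaction energy is the lower of the two, by 5.8 kcal/mol. Taken in a conductor-like polarizable continuum model of acetonitrile, the reaction energy is 32.9 kcal/mol in the difluoromethyl member's case and 26.5 kcal/mol in the 3,5-difluorophenyl member's; the 3,5-difluorophenyl member's reaction energy is the lower of the two, by 6.4 kcal/mol. The 3,5-difluorophenyl member's reaction energy less the difluoromethyl member's equals the energy of an exchange on paper, in which the 3,5-difluorophenyl member's reaction runs forwards and the difluoromethyl member's backwards. The difluoromethyl member's reaction energy shifts by +0.8 kcal/mol between the gas phase and the conductor-like model of acetonitrile; the 3,5-difluorophenyl member's shifts by +0.2 kcal/mol; with its sign, the difference is -5.8 kcal/mol before and -6.4 kcal/mol after the change, 0.6 kcal/mol apart. Within the class (170 counted pairs from 138 reactions), the median sizes are 0.4 kcal/mol for the shift of a reaction energy and 0.5 kcal/mol for the change of a difference; in eight pairs out of ten the change stays at 1.0 kcal/mol or less; ranking is possible in the gas phase for 136 pairs: in the conductor-like model of acetonitrile the ranking comes out the same in 129, opposite in none, too close to call in 7; the pairs counted for the class include this pair. Looking ahead to the next pair of this class, carry the difference in the gas phase over unchanged; eight times out of ten the difference in the conductor-like model of acetonitrile lies within 1.0 kcal/mol of that; in 129 of the 136 ranked pairs the lower member stays the same; in this class one reaction energy alone shifts no more than a difference changes: 0.4 kcal/mol against 0.5 kcal/mol in the median; the accuracy of the continuum model is not what these counts test. This pair: a change of 0.6 kcal/mol in the difference, within the 1.0 kcal/mol that covers eight pairs in ten; the 3,5-difluorophenyl member stays the lower member, in the gas phase and in the conductor-like model of acetonitrile.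

How often such an estimate holds was counted on some computed cases of the class; for further cases it may hold less often.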